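What sits on the reacting atoms? The azide `COC(=O)[N:1]=[N+:2]=[N-:7]` has an ester group directly on N1, and N7 is its bare terminal nitrogen. The alkyne `COC(=O)C[C:9]#[C:8]C` has a methyl group on C8 and, on C9, a methylene that carries a second ester group. The reaction as drawn is `COC(=O)[N:1]=[N+:2]=[N-:7].COC(=O)C[C:9]#[C:8]C>>COC(=O)C[c:9]1[n:7][n:2][n:1](C(=O)OC)[c:8]1C`. The step drawn here, read from left to right, is a 1,3-dipolar cycloaddition of an azide to an alkyne. Two bonds form, N1-C8 and N7-C9. The product `COC(=O)Cc1nnn(C(=O)OC)c1C` holds a five-membered ring.

What should such a step cost? The forecaster reasoned that the ester group on N1 would make the azide a poorer nucleophile and a better electrophile. The forecaster judged that the alkyl groups on both alkyne carbons would leave the two partners an imperfect match. The forecaster expected both forming bonds to pass substituents, and that this would push the barrier above that of a terminal alkyne. And what should the step release? The forecaster reasoned that trading two pi bonds for two sigma bonds should be strongly favourable.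

Before any height can mean anything, its zero has to be fixed. Unless something else is named, barriers are counted from the separated molecules and given in electronic energy, in the gas phase, at ωB97M-V/def2-TZVP//B3LYP-D3(BJ)/def2-SVP. The calculation finds a 19.5 kcal/mol barrier above the separated molecules, in electronic energy at ωB97M-V/def2-TZVP//B3LYP-D3(BJ)/def2-SVP in the gas phase. For the height itself, the blind forecast of 26.0 kcal/mol for the barrier in electronic energy above the separated molecules at ωB97M-V/def2-TZVP//B3LYP-D3(BJ)/def2-SVP in the gas phase came out 6.5 kcal/mol too high.

But is bare electronic energy the right quantity to ask about? Zero-point energy is the vibrational energy that a molecule keeps even in its lowest state. Counted with that term, the saddle point presents a 19.9 kcal/mol barrier above the separated molecules, in electronic energy with zero-point energy at ωB97M-V/def2-TZVP//B3LYP-D3(BJ)/def2-SVP in the gas phase. What of enthalpy? Here the same saddle point shows a 19.6 kcal/mol barrier above the separated molecules, in enthalpy at ωB97M-V/def2-TZVP//B3LYP-D3(BJ)/def2-SVP in the gas phase. And free energy? The harmonic treatment yields a 32.8 kcal/mol barrier above the separated molecules, in free energy (harmonic, 1 atm) at ωB97M-V/def2-TZVP//B3LYP-D3(BJ)/def2-SVP in the gas phase. How much depends on the low modes? Handled after Grimme, they bring a 33.6 kcal/mol barrier above the separated molecules, in free energy (low modes after Grimme, 1 atm) at ωB97M-V/def2-TZVP//B3LYP-D3(BJ)/def2-SVP in the gas phase. Does the standard state matter too? With harmonic modes, the change of state brings a 30.9 kcal/mol barrier above the separated molecules, in free energy (harmonic, 1 M) at ωB97M-V/def2-TZVP//B3LYP-D3(BJ)/def2-SVP in the gas phase. With the low modes after Grimme, the saddle point shows a 31.7 kcal/mol barrier above the separated molecules, in free energy (low modes after Grimme, 1 M) at ωB97M-V/def2-TZVP//B3LYP-D3(BJ)/def2-SVP in the gas phase.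

Where does the step lead? The first answer is a reaction energy that comes to -58.8 kcal/mol between the minima at the two ends of the path, in electronic energy at B3LYP-D3(BJ)/def2-SVP in the gas phase. A second is a reaction energy that comes to -62.3 kcal/mol between the minima at the two ends of the path, in electronic energy at ωB97M-V/def2-TZVP//B3LYP-D3(BJ)/def2-SVP in the gas phase. A third is a reaction energy that comes to -68.5 kcal/mol between the separate, relaxed molecules of the two sides, in electronic energy at ωB97M-V/def2-TZVP//B3LYP-D3(BJ)/def2-SVP in the gas phase. The blind forecast of -58.0 kcal/mol for the reaction energy in electronic energy between the separate, relaxed molecules of the two sides at ωB97M-V/def2-TZVP//B3LYP-D3(BJ)/def2-SVP in the gas phase came out 10.5 kcal/mol too high.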